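In the azide `CC(C)(C)[N:5]=[N+:3]=[N-:8]`, the end nitrogen N5 carries a tert-butyl group, and N8 is the bare far end of the chain N5, N3, N8. In the alkyne `[CH:1]#[C:7]CC(F)(F)F`, C7 carries a methylene group that bears the trifluoromethyl group, and C1 is the terminal carbon with its hydrogen. The step as drawn is `CC(C)(C)[N:5]=[N+:3]=[N-:8].FC(F)(F)C[C:7]#[CH:1]>>CC(C)(C)[n:5]1[n:3][n:8][cH:1][c:7]1CC(F)(F)F`. As drawn, from left to right, this step is a 1,3-dipolar cycloaddition of an azide to an alkyne. Two bonds form: N5-C7 and N8-C1. The product `CC(C)(C)n1nncc1CC(F)(F)F` holds a five-membered ring.

How high should the climb be? The forecaster reasoned that the tert-butyl group on N5 would press against the substituent on C7 as the two atoms meet. That should push the barrier above that of a plain azide and a plain terminal alkyne. The forecaster judged that the trifluoromethyl group would reach the triple bond only inductively, and that this would help N8 attack C1 without offsetting that penalty. It also reasoned that both pi systems must bend at once, and that this would add to the barrier.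

And the energy of the whole step? The forecaster reasoned that trading two pi bonds for two strong sigma bonds in a stabilised ring would make the step downhill, and that the neighbouring tert-butyl and trifluoroethyl groups would take some of that back.

What does the calculation give? Unless something else is named, barriers are counted from the separated molecules and given in electronic energy, in the gas phase, at ωB97M-V/def2-TZVP//B3LYP-D3(BJ)/def2-SVP. The saddle point stands at a 20.3 kcal/mol barrier above the separated molecules, in electronic energy at ωB97M-V/def2-TZVP//B3LYP-D3(BJ)/def2-SVP in the gas phase. The blind forecast of 27.5 kcal/mol for the barrier in electronic energy above the separated molecules at ωB97M-V/def2-TZVP//B3LYP-D3(BJ)/def2-SVP in the gas phase lies 7.2 kcal/mol over the calculated value.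

From where is the climb counted? The partners also form a complex at the reactant end of the path. From that minimum, the calculation has a 24.5 kcal/mol barrier above the complex of the two partners, in electronic energy at ωB97M-V/def2-TZVP//B3LYP-D3(BJ)/def2-SVP in the gas phase. Counted from the complex of the two partners the barrier in electronic energy at B3LYP-D3(BJ)/def2-SVP in the gas phase is 5.5 kcal/mol higher than counted from the separated molecules. One caution: in a basis of this size each partner borrows the other's basis functions once the two are close, which lowers the complex and the transition state by a few kcal/mol against the separated molecules (basis-set superposition).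

What does the level of theory do to the same geometries? With the saddle point and the minima on both sides kept as optimised at B3LYP-D3(BJ)/def2-SVP, the barrier in electronic energy above the separated molecules in the gas phase comes to 14.7 kcal/mol at B3LYP-D3(BJ)/def2-SVP, 20.5 kcal/mol at M06-2X/6-311+G(d,p), 14.5 kcal/mol at PBE0-D3(BJ)/def2-SVP, 19.8 kcal/mol at ωB97X-D/6-311+G(d,p) and 20.3 kcal/mol at ωB97M-V/def2-TZVP. In the first comparison, set against B3LYP-D3(BJ)/def2-SVP, M06-2X/6-311+G(d,p)//B3LYP-D3(BJ)/def2-SVP raises the barrier, counted from the separated molecules, by 5.8 kcal/mol; both barriers are in electronic energy in the gas phase. In the second, set against B3LYP-D3(BJ)/def2-SVP, ωB97X-D/6-311+G(d,p)//B3LYP-D3(BJ)/def2-SVP raises the barrier, counted from the separated molecules, by 5.1 kcal/mol; both barriers are in electronic energy in the gas phase. In the third, set against B3LYP-D3(BJ)/def2-SVP, PBE0-D3(BJ)/def2-SVP//B3LYP-D3(BJ)/def2-SVP moves the barrier, counted from the separated molecules, by 0.2 kcal/mol: the two values count as about the same; both barriers are in electronic energy in the gas phase.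

Last come the continuum models. For the first solvent, going from the gas phase to a conductor-like polarizable continuum model of acetonitrile at B3LYP-D3(BJ)/def2-SVP, in electronic energy, raises the barrier, counted from the separated molecules, by 1.6 kcal/mol; going from the gas phase to the SMD (solvation model based on density) continuum model of acetonitrile at B3LYP-D3(BJ)/def2-SVP, in electronic energy, moves the barrier, counted from the separated molecules, by 0.6 kcal/mol: the two values count as about the same. For the second solvent, going from the gas phase to a conductor-like polarizable continuum model of toluene at B3LYP-D3(BJ)/def2-SVP, in electronic energy, moves the barrier, counted from the separated molecules, by 1.0 kcal/mol: the two values count as about the same; going from the gas phase to the SMD (solvation model based on density) continuum model of toluene at B3LYP-D3(BJ)/def2-SVP, in electronic energy, moves the barrier, counted from the separated molecules, by 0.0 kcal/mol: the two values count as about the same.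

Where does the step lead? The path has a reaction energy that comes to -67.0 kcal/mol between the minima at the two ends of the path, in electronic energy at ωB97M-V/def2-TZVP//B3LYP-D3(BJ)/def2-SVP in the gas phase. The geometry's own level has a reaction energy that comes to -66.7 kcal/mol between the minima at the two ends of the path, in electronic energy at B3LYP-D3(BJ)/def2-SVP in the gas phase. The step also has a reaction energy that comes to -71.2 kcal/mol between the separate, relaxed molecules of the two sides, in electronic energy at ωB97M-V/def2-TZVP//B3LYP-D3(BJ)/def2-SVP in the gas phase. The blind forecast of -62.0 kcal/mol for the reaction energy in electronic energy between the separate, relaxed molecules of the two sides at ωB97M-V/def2-TZVP//B3LYP-D3(BJ)/def2-SVP in the gas phase lies 9.2 kcal/mol over the calculated value.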